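`C=CC[N+:5](=[CH2:8])[O-:3].FC(F)(F)C(F)(F)[CH:7]=[CH2:9]>>C=CC[N:5]1[CH2:8][CH2:9][C@H:7](C(F)(F)C(F)(F)F)[O:3]1`

`C=CC[N+:5](=[CH2:8])[O-:3].C1CC1[CH:7]=[CH2:9]>>C=CC[N:5]1[CH2:8][CH2:9][C@H:7](C2CC2)[O:3]1`

As drawn, from left to right, either reaction is a 1,3-dipolar cycloaddition of a nitrone to an alkene.

What stays the same in the pentafluoroethyl member and the cyclopropyl member is the nitrone. Its nitrogen, N5, bears a formal positive charge and three substituents: an allyl group, the oxygen O3 with a formal negative charge, and the methylene carbon C8, joined to N5 by a double bond. The allyl group has a carbon-carbon double bond of its own, and that bond stands unchanged in both products. The partner in each member is a monosubstituted alkene: C9 is its unsubstituted methylene end, and C7 is the other end, with one hydrogen and one substituent.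

In both reactions C8-C9 forms and O3-C7 forms. C8-N5 drops to a single bond, and C9-C7 drops to a single bond. No bond breaks.

The one group that is changed is the substituent on C7. It stands directly on a reacting atom, one that takes on a new bond to O3. In the pentafluoroethyl member it is a chain of two carbons: the carbon bonded to C7 bears two fluorines, and the outer carbon bears three. In the cyclopropyl member it is a three-membered ring of carbons, joined to C7 through one ring carbon.

Each product is a ring of five atoms, running N5, C8, C9, C7, O3 and back to N5. It is drawn without formal charges, with the allyl group on N5 and the changed group on C7, whose configuration is defined in the drawing.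

Which barrier is the lower is said only for gaps over 1.0 kcal/mol; no structure is optimised anew in the solvent model: the geometries are the gas-phase ones; for either member a barrier is the height above the separated molecules; the numbers compared are electronic energies at B3LYP-D3(BJ)/def2-SVP.

In the gas phase one finds a barrier of 3.7 kcal/mol for the pentafluoroethyl member and of 6.4 kcal/mol for the cyclopropyl member; the pentafluoroethyl member's is the lower by 2.7 kcal/mol.

The pentafluoroethyl member comes to a barrier of 4.8 kcal/mol in a conductor-like polarizable continuum model of toluene, the cyclopropyl member to one of 7.8 kcal/mol; between the two lies a gap of 3.0 kcal/mol, the pentafluoroethyl member being the lower.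

With the change of medium the pentafluoroethyl member's barrier moves by +1.1 kcal/mol and the cyclopropyl member's by +1.4 kcal/mol; with its sign, as the cyclopropyl member's barrier less the pentafluoroethyl member's, the gap reads +2.7 kcal/mol and then +3.0 kcal/mol: a move of 0.3 kcal/mol.

With 161 pairs of 208 reactions of this class counted, by size, the median move is 1.5 kcal/mol for a barrier and 0.2 kcal/mol for a gap, and eight gaps of ten move by 0.5 kcal/mol or less; the order that is called in the gas phase, in 97 pairs, stands in the conductor-like model of toluene in 87, is turned round in none and is too close to call in 10; the count holds this pair too.

When a further pair of the class is taken up, take the gap in the gas phase as the estimate of the gap in the conductor-like model of toluene, usually to within 0.5 kcal/mol; a single barrier is another matter: its median move, 1.5 kcal/mol, is at least twice the gap's, 0.2 kcal/mol; none of these numbers says how accurate the continuum model is.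

This pair's own move of the gap, 0.3 kcal/mol, lies within the 0.5 kcal/mol of eight in ten; the pentafluoroethyl member has the lower barrier in the gas phase and in the conductor-like model of toluene alike: the order holds.

How often such an estimate holds was counted on some computed cases of the class; for further cases it may hold less often.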